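Start with the drawing, `Br[C:7]([CH:4]=[CH2:5])=[CH2:1].C1COC([CH:9]=[O:2])O1>>Br[C:7]1=[CH:4][CH2:5][C@@H:9](C2OCCO2)[O:2][CH2:1]1`, and ask what sits on the reacting atoms. What do you find on the four-carbon chain C1, C7, C4, C5? C7 carries the bromine atom, and C4 next to it carries one hydrogen. C1 and C5 are the two ends of the chain, and each is a methylene end with no substituent. Now the other molecule. C9 is an aldehyde carbon: it holds O2 by a double bond, carries one hydrogen, and is joined to the dioxolane ring through the ring carbon that stands between that ring's two oxygens.

Which bonds have to change? C5-C9 forms, and C1-O2 forms. C4-C7 rises to a double bond, and the bromine atom stays on C7. C5-C4, C7-C1 and C9-O2 each drop to a single bond. The product ring holds six atoms: C1, C7, C4, C5, C9 and O2. As drawn, from left to right, this step is a hetero-Diels-Alder reaction of a diene with a heterodienophile. The transition state in this calculation is exo.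

How high is the barrier of this step? From which point do you count it? And what becomes of the number when you change the method? You need a convention before any energy: the level is ωB97M-V/def2-TZVP//B3LYP-D3(BJ)/def2-SVP in the gas phase, the energies are given in electronic energy and a barrier is counted from the separated molecules, unless something else is named. For this saddle point the calculation gives a 20.9 kcal/mol barrier in electronic energy above the separated molecules at ωB97M-V/def2-TZVP//B3LYP-D3(BJ)/def2-SVP in the gas phase.

Now take the other starting point, the minimum in which the two molecules already form a complex. The same saddle point, counted from there, has a 23.3 kcal/mol barrier in electronic energy above the complex of the two partners at ωB97M-V/def2-TZVP//B3LYP-D3(BJ)/def2-SVP in the gas phase. How far apart do the two zeros lie? Counted from the complex of the two partners the barrier in electronic energy at B3LYP-D3(BJ)/def2-SVP in the gas phase is 4.3 kcal/mol higher than counted from the separated molecules. One caution: in a basis of this size each partner borrows the other's basis functions once the two are close, which lowers the complex and the transition state by a few kcal/mol against the separated molecules (basis-set superposition).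

Next, leave every geometry as it stands and swap only the method for the energy. What do you get for the barrier? The barrier in electronic energy above the separated molecules in the gas phase, always with the saddle point and the minima on both sides as optimised at B3LYP-D3(BJ)/def2-SVP, comes to 14.4 kcal/mol at B3LYP-D3(BJ)/def2-SVP, 21.4 kcal/mol at B3LYP/6-31G(d), 19.2 kcal/mol at B3LYP-D3(BJ)/def2-TZVP, 12.7 kcal/mol at PBE0-D3(BJ)/def2-SVP and 20.9 kcal/mol at ωB97M-V/def2-TZVP. Now measure each of these against the method that produced the geometries. Take the smallest basis of the row as your opening case: with B3LYP-D3(BJ)/def2-SVP as the reference, B3LYP/6-31G(d)//B3LYP-D3(BJ)/def2-SVP gives a barrier, counted from the separated molecules, that is 7.0 kcal/mol higher, in electronic energy in the gas phase (this shift includes the effect of dropping the dispersion correction). Going on, with B3LYP-D3(BJ)/def2-SVP as the reference, B3LYP-D3(BJ)/def2-TZVP//B3LYP-D3(BJ)/def2-SVP gives a barrier, counted from the separated molecules, that is 4.8 kcal/mol higher, in electronic energy in the gas phase. And finally, with B3LYP-D3(BJ)/def2-SVP as the reference, PBE0-D3(BJ)/def2-SVP//B3LYP-D3(BJ)/def2-SVP gives a barrier, counted from the separated molecules, that is 1.7 kcal/mol lower, in electronic energy in the gas phase.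

Where does the step lead, once the ring is closed? The step has a reaction energy of -26.2 kcal/mol in electronic energy between the minima at the two ends of the path at ωB97M-V/def2-TZVP//B3LYP-D3(BJ)/def2-SVP in the gas phase. It also shows a reaction energy of -25.1 kcal/mol in electronic energy between the minima at the two ends of the path at B3LYP-D3(BJ)/def2-SVP in the gas phase.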